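`C/[N+:2]([CH2-:6])=[CH:5]\c1ccccc1.C1[CH:1]=[CH:4]1`

Two carbon-carbon bonds have to be made here: C5-C1 forms and C6-C4 forms. No bond is cut outright. The partners are the ylide `C/[N+:2]([CH2-:6])=[CH:5]\c1ccccc1` and cyclopropene `C1[CH:1]=[CH:4]1`. In the ylide, N2 carries the formal positive charge, the methylene carbon C6 the negative one, and C5 bears the phenyl group. In cyclopropene, C1 and C4 are the two ends of the double bond. As the ring closes, C1-C4 drops to a single bond and C5-N2 drops to a single bond, which leaves the bicyclic amine `C[N:2]1[CH2:6][C@@H:4]2C[C@@H:1]2[C@H:5]1c1ccccc1`, a pyrrolidine sharing one edge with the cyclopropane. At the saddle point the reacting atoms C5, N2, C6, C4 and C1 form a ring of five atoms, and the approach is exo.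

How high is the barrier of this step? And which number is meant when somebody quotes it? A convention is needed before any value is given: what follows is electronic energy at ωB97M-V/def2-TZVP on geometries from B3LYP-D3(BJ)/def2-SVP in the gas phase wherever nothing else is named, with each barrier counted from the separated molecules.

On that footing the optimised saddle point gives a -5.2 kcal/mol barrier in electronic energy above the separated molecules at ωB97M-V/def2-TZVP//B3LYP-D3(BJ)/def2-SVP in the gas phase. What does the zero-point energy do to this number? According to the frequencies, going from electronic energy to electronic energy with zero-point energy at B3LYP-D3(BJ)/def2-SVP in the gas phase raises the barrier, counted from the separated molecules, by 1.2 kcal/mol. The next kind of energy is the enthalpy, and going from electronic energy to enthalpy at B3LYP-D3(BJ)/def2-SVP in the gas phase moves the barrier, counted from the separated molecules, by 0.8 kcal/mol, which counts as about the same. With that correction the calculation arrives at a -4.4 kcal/mol barrier in enthalpy above the separated molecules at ωB97M-V/def2-TZVP//B3LYP-D3(BJ)/def2-SVP in the gas phase.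

Then comes the free energy, the kind that a chemist thinking about rates asks for. Here going from electronic energy to free energy (harmonic, 1 atm) at B3LYP-D3(BJ)/def2-SVP in the gas phase raises the barrier, counted from the separated molecules, by 12.6 kcal/mol. The same saddle point now stands for a 7.3 kcal/mol barrier in free energy (harmonic, 1 atm) above the separated molecules at ωB97M-V/def2-TZVP//B3LYP-D3(BJ)/def2-SVP in the gas phase.

How are the softest vibrations handled? With the other treatment of them the computed value is a 7.9 kcal/mol barrier in free energy (low modes after Grimme, 1 atm) above the separated molecules at ωB97M-V/def2-TZVP//B3LYP-D3(BJ)/def2-SVP in the gas phase.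

One choice is left, the standard state. The standard state of a free energy for dissolved species is the reference concentration at which every species is counted, by custom one mole per litre and not the pressure of one atmosphere used for gases. Changing the reference in the harmonic treatment yields a 5.4 kcal/mol barrier in free energy (harmonic, 1 M) above the separated molecules at ωB97M-V/def2-TZVP//B3LYP-D3(BJ)/def2-SVP in the gas phase. Both changes applied to this saddle point give a 6.0 kcal/mol barrier in free energy (low modes after Grimme, 1 M) above the separated molecules at ωB97M-V/def2-TZVP//B3LYP-D3(BJ)/def2-SVP in the gas phase.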